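In `CC[C@H:9]1[C:5](=O)[CH:6]=[C:1]1C` the four ring atoms carry different groups: C9 bears an ethyl group and a hydrogen, C5 the carbonyl oxygen, C6 a hydrogen and C1 a methyl group. The ring runs C9, C5, C6, C1 and back to C9, with C1 and C6 joined by the carbon-carbon double bond of the ring. C9 is the one saturated ring atom and the one stereocentre of the molecule. It stands between the carbonyl carbon C5 on one side and the methyl-bearing alkene carbon C1 on the other. The step as drawn is `CC[C@H:9]1[C:5](=O)[CH:6]=[C:1]1C>>CC/[CH:9]=[C:1](/C)[CH:6]=[C:5]=O`. As drawn, from left to right, this step is an electrocyclic ring opening of a cyclobutenone to a vinylketene. Of the four ring bonds, C5-C9 breaks; it joins the carbon that bears the ethyl group to the carbon that bears the carbonyl oxygen. No new bond to a further atom forms, and every substituent stays on the atom that carried it in the reactant. C1-C9, a single bond in the reactant, rises to a double bond. C5-C6, also single as drawn, rises to a double bond. C6-C1 drops to a single bond. With C5-C9 gone, the four-membered ring is open, and the carbons C9, C1, C6 and C5 form an open chain. New in the product are two double bonds in that chain. C9 now bears the ethyl group and its hydrogen on a double bond to C1, and the stereocentre is gone; as drawn, the ethyl group and the methyl group on C1 stand trans across that bond. C6 keeps its hydrogen and links the two double-bonded units by a single bond. C5 now carries two double bonds, one to C6 and one to the oxygen, and no substituent beyond them. Electronic energies in the gas phase, barriers from the reactant at its lowest located minimum; both levels on geometries from B3LYP-D3(BJ)/def2-SVP. From B3LYP-D3(BJ)/def2-SVP to ωB97M-V/def2-TZVP this step's barrier goes from 29.9 kcal/mol to 32.3 kcal/mol: by +2.4 kcal/mol. Of its class 578 steps are computed alike: for them that move has a median of +3.4 kcal/mol, and eight of ten lie between +2.4 kcal/mol and +4.4 kcal/mol: this step lies at the lower edge of that span. In eight of ten or more of these steps the class's median, added to the barrier at B3LYP-D3(BJ)/def2-SVP, gave the barrier at ωB97M-V/def2-TZVP to within 1.0 kcal/mol: on a next step of the class computed alike allow for that much. Tried on this step: 33.3 kcal/mol expected, 32.3 kcal/mol found at ωB97M-V/def2-TZVP: off by 1.0 kcal/mol, inside the allowance.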